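How does this open chain close up into two rings, and how high is the barrier on the way?

Good question; let us read it slowly, and start with the drawing: `COC/[CH:3]=[CH:5]/[CH:9]=[CH:7]/CCC[CH:4]=[CH2:6]>>COC[C@H:3]1[CH2:6][C@H:4]2CCC[C@H:7]2[CH:9]=[CH:5]1`. C3 carries the methoxymethyl group and is double-bonded to C5. C5 is joined to C9, which is double-bonded to C7, and neither C5 nor C9 carries any group beyond its hydrogen. C7 carries a chain of three methylene groups, and that chain ends at C4. C4 is double-bonded to C6, a methylene end with nothing else on it.

Now compare the two sides of the arrow. Two bonds form, C7-C4 and C3-C6. C7-C9, C5-C3 and C4-C6 drop to single bonds, and C9-C5 rises to a double bond. The drawn product holds a six-membered ring fused to a five-membered ring. On the path we follow here, the ring fusion is cis.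

As drawn, from left to right, this step is an intramolecular Diels-Alder reaction.

Before any numbers, consider what could be guessed from this drawing alone. A blind forecaster reasoned that neither partner carried a strong donating or withdrawing group. The forecaster expected the tether to take a little off the barrier and the closing five-membered ring to add to it. The forecaster reasoned that the tether would force C7 and C4 close, so C7-C4 should change ahead of C3-C6. The transition state should be central, and the step should pass in one stage.

Now to the calculation: here the level is B3LYP-D3(BJ)/def2-SVP in the gas phase, energies are told in electronic energy and a barrier is measured from the minimum at the reactant end of the path, save where something else is named. The charges are IAO charges and the bond orders are of Wiberg's kind, in the IAO basis.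

Look at the atom pairs C7-C4 and C3-C6: 1% into the stretch of the path in which the bonds change, the electronic energy at B3LYP-D3(BJ)/def2-SVP in the gas phase stands at 8.5 kcal/mol above the minimum at the reactant end of the path; C7-C4 is 2.74 Å long (bond order 0.05), C3-C6 is 2.66 Å long (0.06).

Where does the transition state lie? The transition state lies at 47% of the stretch of the path in which the bonds change. On the position of that point, the blind forecast that the transition state would be central does not hold: judged by how far the bond changes have come at the transition state, 37% on average (under 40% early, over 60% late), the transition state is early; the per cent of the stretch says where it lies on the way, which is another measure.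

How high is it? The calculation gives a barrier of 24.0 kcal/mol in electronic energy above the minimum at the reactant end of the path at ωB97M-V/def2-TZVP//B3LYP-D3(BJ)/def2-SVP in the gas phase. Beside it stands a barrier of 19.0 kcal/mol in electronic energy above the minimum at the reactant end of the path at B3LYP-D3(BJ)/def2-SVP in the gas phase. The blind forecast of 27.0 kcal/mol for the barrier in electronic energy above the minimum at the reactant end of the path at B3LYP-D3(BJ)/def2-SVP in the gas phase proved 8.0 kcal/mol too high.

Do the two new bonds change in sequence? The blind forecast that C7-C4 would change before C3-C6 along the path has the numbers leaning against it: they put C3-C6 ahead, though not by enough on every measure for a firm call. The forecast that the path would run in one stage holds: the path has a single stage.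

Return now to C7-C4 and C3-C6: 75% into the stretch of the path in which the bonds change, the electronic energy at B3LYP-D3(BJ)/def2-SVP in the gas phase stands at 4.1 kcal/mol above the minimum at the reactant end of the path; C7-C4 is 1.99 Å long (bond order 0.75), C3-C6 is 1.88 Å long (0.81).

At 75% of that stretch the path is not yet at its end: the energy there lies 38.3 kcal/mol above the minimum at the product end of the path. The calculation finds a reaction energy that comes to -34.2 kcal/mol in electronic energy between the minima at the two ends of the path at B3LYP-D3(BJ)/def2-SVP in the gas phase.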